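The question is which numbers can stand as the barrier of the step below, and from where each of them counts. In the reactant `c1cc([C:5]#[N+:4][N-:7][C:2](C2CC2)=[O:1])co1`, C5 carries a furan ring and a triple bond to N4, which bears the positive formal charge. N7 bears the negative formal charge and links N4 to C2. C2 carries a three-membered carbon ring and a double bond to O1, which puts O1 and C5 at the two ends of the chain O1, C2, N7, N4, C5. The product is `c1cc(-[c:5]2[o:1][c:2](C3CC3)[n:7][n:4]2)co1`. Here O1 is bonded to both C2 and C5, and the formal charges are gone. The product holds a five-membered ring with two nitrogens and one oxygen, set between the furan ring and the three-membered carbon ring. C5-O1 forms, C2-O1 drops to a single bond, C5-N4 drops from a triple to a double bond and N7-C2 gains double-bond character.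

As drawn, from left to right, this step is a ring closure of an N-acyl nitrile imine to a 1,3,4-oxadiazole.

How high is the climb to the saddle point? From which point is it counted? How far does the number move with the level of theory and with the medium, and where does the step end?

Unless the sentence names something else, read every energy as electronic energy at ωB97M-V/def2-TZVP on geometries from B3LYP-D3(BJ)/def2-SVP in the gas phase and every barrier as measured from the reactant at its lowest located minimum. The closure of the ring has a barrier of 4.7 kcal/mol above the reactant at its lowest located minimum, in electronic energy at ωB97M-V/def2-TZVP//B3LYP-D3(BJ)/def2-SVP in the gas phase. The reactant is one molecule, so the count has no separated partners to start from. The end of the path offers a starting point of its own, and the count from there gives a barrier of 4.7 kcal/mol above the minimum at the reactant end of the path, in electronic energy at ωB97M-V/def2-TZVP//B3LYP-D3(BJ)/def2-SVP in the gas phase.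

Next comes the level of theory. Keeping the structures of the saddle point and of the minima on both sides as B3LYP-D3(BJ)/def2-SVP gave them, the barrier in electronic energy above the reactant at its lowest located minimum in the gas phase is 6.8 kcal/mol at B3LYP-D3(BJ)/def2-SVP, 6.3 kcal/mol at PBE0-D3(BJ)/def2-TZVP, 6.1 kcal/mol at ωB97X-D/6-311+G(d,p), 6.5 kcal/mol at ωB97X-D/def2-TZVP and 4.7 kcal/mol at ωB97M-V/def2-TZVP. Each shift is taken against the level that supplied the geometries. In the calculation, from B3LYP-D3(BJ)/def2-SVP to PBE0-D3(BJ)/def2-TZVP//B3LYP-D3(BJ)/def2-SVP the barrier, counted from the reactant at its lowest located minimum, moves by 0.5 kcal/mol: the two values count as about the same; both barriers are in electronic energy in the gas phase. Next, from B3LYP-D3(BJ)/def2-SVP to ωB97X-D/6-311+G(d,p)//B3LYP-D3(BJ)/def2-SVP the barrier, counted from the reactant at its lowest located minimum, moves by 0.7 kcal/mol: the two values count as about the same; both barriers are in electronic energy in the gas phase. The third comparison runs alike: from B3LYP-D3(BJ)/def2-SVP to ωB97X-D/def2-TZVP//B3LYP-D3(BJ)/def2-SVP the barrier, counted from the reactant at its lowest located minimum, moves by 0.3 kcal/mol: the two values count as about the same; both barriers are in electronic energy in the gas phase.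

The medium comes last, with four continuum models. Here, the barrier, counted from the reactant at its lowest located minimum, moves by 0.8 kcal/mol on the way from the gas phase into a conductor-like polarizable continuum model of acetonitrile, at B3LYP-D3(BJ)/def2-SVP, in electronic energy: the two values count as about the same. Next, the barrier, counted from the reactant at its lowest located minimum, moves by 0.8 kcal/mol on the way from the gas phase into the SMD (solvation model based on density) continuum model of acetonitrile, at B3LYP-D3(BJ)/def2-SVP, in electronic energy: the two values count as about the same. Then the barrier, counted from the reactant at its lowest located minimum, moves by 0.4 kcal/mol on the way from the gas phase into a conductor-like polarizable continuum model of toluene, at B3LYP-D3(BJ)/def2-SVP, in electronic energy: the two values count as about the same. Finally, the barrier, counted from the reactant at its lowest located minimum, moves by 0.9 kcal/mol on the way from the gas phase into the SMD (solvation model based on density) continuum model of toluene, at B3LYP-D3(BJ)/def2-SVP, in electronic energy: the two values count as about the same.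

Where does the step lead? The closure shows a -30.6 kcal/mol reaction energy between the minima at the two ends of the path, in electronic energy at B3LYP-D3(BJ)/def2-SVP in the gas phase. The step has a -40.0 kcal/mol reaction energy between the minima at the two ends of the path, in electronic energy at ωB97M-V/def2-TZVP//B3LYP-D3(BJ)/def2-SVP in the gas phase.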